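`CC(=O)O/[CH:7]=[CH:9]\[CH:2]=[CH2:6].CC(=O)[C:1]#[CH:5]`

What does the drawn step join, which bonds does it change, and what stands at its reacting atoms? An acetoxy group sits on C7, the oxygen-bearing end of the diene chain, and an acetyl group sits on C1, the internal carbon of the alkyne, while C6 and C5 carry only hydrogen: `CC(=O)O/[CH:7]=[CH:9]\[CH:2]=[CH2:6].CC(=O)[C:1]#[CH:5]>>CC(=O)O[C@@H:7]1[CH:9]=[CH:2][CH2:6][CH:5]=[C:1]1C(C)=O`. The step drawn here, read from left to right, is a Diels-Alder reaction with an alkyne as the dienophile. Turning an acyl group about its bond to the alkyne carbon can give more than one saddle point, and only one of them is given here, so its barrier is not shown to be the lowest; in a check of twelve reactions of ester and ketone alkynes (b3lyp-d3bj with def2-svp, three starts each, one group turned) two or three were found, the next about as high as the lowest on ten. The left side holds two separate molecules. One is an acetate ester whose chain runs C7, C9, C2, C6, with double bonds at C9-C7 and C6-C2 and a methylene end at C6. The other is a ketone whose carbonyl carbon is attached to C1 of the alkyne C1-C5, with a hydrogen on C5. The right side holds one molecule, a cyclohexadiene whose ring runs C7, C9, C2, C6, C5, C1. Two bonds are new there, C6-C5 and C7-C1. No bond breaks outright. C9-C7 drops to a single bond and C6-C2 drops to a single bond, while C2-C9 rises to a double bond. C5-C1, a triple bond on the left, is a double bond on the right. C7 is now a ring carbon with one hydrogen and the acetoxy oxygen, and it is drawn as a stereocentre with one configuration. C1 bears the acetyl group and carries no hydrogen. C6 is a ring methylene. Electronic energies in the gas phase are used throughout; by reaction energy is meant the difference between the separate, relaxed molecules of the two sides; the two levels differ in how the energy is computed, not in the structures: the geometries are those of B3LYP-D3(BJ)/def2-SVP. At B3LYP-D3(BJ)/def2-SVP this step's reaction energy is -68.9 kcal/mol; at B3LYP-D3(BJ)/def2-TZVP it is -61.1 kcal/mol, a shift of +7.8 kcal/mol. Over 393 counted steps of this class, the shift has a median of +7.1 kcal/mol, eight of ten from +5.3 kcal/mol to +9.3 kcal/mol; this step is among those counted and lies inside that span. For a further step of this class, the reaction energy at B3LYP-D3(BJ)/def2-TZVP is estimated as the one at B3LYP-D3(BJ)/def2-SVP plus 7.1 kcal/mol, with a margin of 2.2 kcal/mol (how far that span reaches from its median); the margin tells how well the one level can stand in for the other in this class, not how accurate either is. Applied to this step, the rule turns -68.9 kcal/mol into -61.8 kcal/mol (plus 7.1 kcal/mol); the value computed at B3LYP-D3(BJ)/def2-TZVP is -61.1 kcal/mol; the difference, 0.7 kcal/mol, is inside the margin; taken over unchanged, the value at B3LYP-D3(BJ)/def2-SVP would lie 7.8 kcal/mol from the one at B3LYP-D3(BJ)/def2-TZVP.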